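Look first at what is attached to the sulfur in the step as drawn, `C[C:8]1=[CH:7][CH2:1][S:4](=O)(=O)[CH2:6][CH:5]=[C:10]1c1ccco1>>C/[C:8]([CH:7]=[CH2:1])=[C:10](\c1ccco1)[CH:5]=[CH2:6].O=[S:4]=O`. S4 carries two oxygens and is held in the ring by two methylene groups, C1 and C6. The ring has seven members. Next to the methylene ends stand C7 and C5, each a ring carbon with one hydrogen and a double bond, C7 to C8 and C5 to C10. C8 carries a methyl group and C10 carries a furyl group, so neither substituent stands on a carbon bonded to sulfur. C8 and C10 are joined by a single bond in the reactant.

On the product side, sulfur has left with both its oxygens. C1-S4 and C6-S4 break. C1-C7, C5-C6 and C8-C10 rise to double bonds, while C7-C8 and C10-C5 drop to single bonds.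

As drawn, from left to right, this step is a cheletropic loss of sulfur dioxide from a 2,7-dihydrothiepine 1,1-dioxide to a hexa-1,3,5-triene whose middle double bond is cis along the chain. In the triene that forms, the chain runs cis through the middle double bond, so the two other groups on that bond, one of them a methyl group, stand cis to each other; whether the bond is labelled E or Z depends only on the priority ranks of its groups.

The forecaster reasoned that sulfur dioxide would leave in a nonlinear way and that the ring would have to twist to allow it. That twist was expected to cost energy and to keep the barrier up. The forecaster thought the methyl and furyl groups would matter only a little for the barrier, since they would stand away from sulfur. The forecaster reasoned that the lost carbon-sulfur bonds would be repaid by the bonding in free sulfur dioxide, by new carbon-carbon pi bonds and by the opening of the ring. It concluded that the step would still come out uphill in electronic energy.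

Now the height of the saddle point. Energies are given in electronic energy at ωB97M-V/def2-TZVP//B3LYP-D3(BJ)/def2-SVP in the gas phase, unless something else is named, and a barrier is counted from the reactant at its lowest located minimum. For this step the calculation arrives at a barrier in electronic energy above the reactant at its lowest located minimum at ωB97M-V/def2-TZVP//B3LYP-D3(BJ)/def2-SVP in the gas phase that comes to 39.5 kcal/mol. The blind forecast of 33.0 kcal/mol for the barrier in electronic energy above the reactant at its lowest located minimum at ωB97M-V/def2-TZVP//B3LYP-D3(BJ)/def2-SVP in the gas phase came out 6.5 kcal/mol too low.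

One saddle point can be quoted in several kinds of energy. A chemist reading the result has to ask which one is meant. The first correction brings a barrier in electronic energy with zero-point energy above the reactant at its lowest located minimum at ωB97M-V/def2-TZVP//B3LYP-D3(BJ)/def2-SVP in the gas phase that comes to 36.7 kcal/mol. Enthalpy comes next, with a barrier in enthalpy above the reactant at its lowest located minimum at ωB97M-V/def2-TZVP//B3LYP-D3(BJ)/def2-SVP in the gas phase that comes to 37.3 kcal/mol. The free energy of activation is the gap in free energy between the saddle point and the reactant, and it is the quantity that goes into a rate constant. Here the calculation has a barrier in free energy (harmonic, 1 atm) above the reactant at its lowest located minimum at ωB97M-V/def2-TZVP//B3LYP-D3(BJ)/def2-SVP in the gas phase that comes to 35.6 kcal/mol. With the low modes treated separately, there is a barrier in free energy (low modes after Grimme, 1 atm) above the reactant at its lowest located minimum at ωB97M-V/def2-TZVP//B3LYP-D3(BJ)/def2-SVP in the gas phase that comes to 35.8 kcal/mol. The other standard state brings a barrier in free energy (harmonic, 1 M) above the reactant at its lowest located minimum at ωB97M-V/def2-TZVP//B3LYP-D3(BJ)/def2-SVP in the gas phase that comes to 35.6 kcal/mol and a barrier in free energy (low modes after Grimme, 1 M) above the reactant at its lowest located minimum at ωB97M-V/def2-TZVP//B3LYP-D3(BJ)/def2-SVP in the gas phase that comes to 35.8 kcal/mol.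

Now keep the geometries and swap the method. Side by side, the barrier in electronic energy above the reactant at its lowest located minimum in the gas phase, always with the saddle point and the minima on both sides as optimised at B3LYP-D3(BJ)/def2-SVP, comes to 21.7 kcal/mol at B3LYP-D3(BJ)/def2-SVP, 26.8 kcal/mol at B3LYP-D3(BJ)/def2-TZVP, 32.7 kcal/mol at M06-2X/6-311+G(d,p), 33.8 kcal/mol at ωB97X-D/6-311+G(d,p) and 39.5 kcal/mol at ωB97M-V/def2-TZVP. Staying with the same functional, going from B3LYP-D3(BJ)/def2-SVP to B3LYP-D3(BJ)/def2-TZVP//B3LYP-D3(BJ)/def2-SVP, in electronic energy in the gas phase, raises the barrier, counted from the reactant at its lowest located minimum, by 5.1 kcal/mol. Changing the functional as well, going from B3LYP-D3(BJ)/def2-SVP to M06-2X/6-311+G(d,p)//B3LYP-D3(BJ)/def2-SVP, in electronic energy in the gas phase, raises the barrier, counted from the reactant at its lowest located minimum, by 11.0 kcal/mol. The remaining comparison is that going from B3LYP-D3(BJ)/def2-SVP to ωB97X-D/6-311+G(d,p)//B3LYP-D3(BJ)/def2-SVP, in electronic energy in the gas phase, raises the barrier, counted from the reactant at its lowest located minimum, by 12.1 kcal/mol.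

The path ends at the triene `C=C/C(C)=C(\C=C)c1ccco1` and sulfur dioxide, `O=S=O`. The calculation reports a 25.5 kcal/mol reaction energy in electronic energy between the minima at the two ends of the path at ωB97M-V/def2-TZVP//B3LYP-D3(BJ)/def2-SVP in the gas phase. Next stands a 15.0 kcal/mol reaction energy in electronic energy between the minima at the two ends of the path at B3LYP-D3(BJ)/def2-SVP in the gas phase. A third figure is a 25.7 kcal/mol reaction energy in electronic energy between the separate, relaxed molecules of the two sides at ωB97M-V/def2-TZVP//B3LYP-D3(BJ)/def2-SVP in the gas phase. The blind forecast of 10.0 kcal/mol for the reaction energy in electronic energy between the separate, relaxed molecules of the two sides at ωB97M-V/def2-TZVP//B3LYP-D3(BJ)/def2-SVP in the gas phase came out 15.7 kcal/mol too low.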